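Exam question: for the step `C1COC([C:4]#[CH:9])O1.C[BH:5]C>>C[B:5](C)/[CH:9]=[CH:4]/C1OCCO1`, say which bonds change, where the transition state lies on the path, how high the barrier stands and what the energy does on the way to the product end.

Answer: two bonds form and one breaks: C9-B5 forms, C4-H5 forms and B5-H5 breaks. The two reactants are the alkyne `[CH:9]#[C:4]C1OCCO1` and the borane `C[BH:5]C`, and the drawn product is `C[B:5](C)/[CH:9]=[CH:4]/C1OCCO1`. H5 starts on boron and ends on carbon, on C4, while B5 itself ends on C9. The bond C9-C4 is drawn as a triple bond in the alkyne and as a double bond in the drawn product.

In the alkyne, C9 is the terminal carbon and keeps its own hydrogen in the drawn product. C4 is the inner carbon, and it is joined to the ring carbon that stands between the two oxygen atoms. The ring has five members, three carbon atoms and two oxygen atoms. B5 carries two methyl groups beside H5, and these two groups stay on it in the drawn product. In that product, B5 and the ring stand on opposite sides of the double bond, and B5 and H5 stand on the same side. Each carbon of that double bond carries one hydrogen.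

The step drawn here, read from left to right, is a hydroboration of an alkyne by a free monomeric borane, boron and hydrogen adding to one side over four centres.

For the bonds, by bond order is meant the Wiberg bond order in the IAO basis, by charge the IAO charge. The setting, unless another is named: electronic energy, B3LYP-D3(BJ)/def2-SVP, the gas phase, with a barrier measured from the complex of the two partners. The path runs in one stage.

The bond to look at is C9-B5, with C4-H5 and B5-H5 beside it. 25% into the stretch of the path in which the bonds change, the electronic energy at B3LYP-D3(BJ)/def2-SVP in the gas phase stands at 4.9 kcal/mol above the complex of the two partners; C9-B5 is 1.91 Å long (bond order 0.41), C4-H5 is 2.06 Å long (0.05), B5-H5 is 1.23 Å long (0.85).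

Where does the transition state lie? The transition state comes at 30% of the stretch of the path in which the bonds change.

How high does that point stand? The calculation gives a barrier that comes to 5.1 kcal/mol above the complex of the two partners, in electronic energy at B3LYP-D3(BJ)/def2-SVP in the gas phase. Beside it stands a barrier that comes to 5.1 kcal/mol above the complex of the two partners, in electronic energy at ωB97M-V/def2-TZVP//B3LYP-D3(BJ)/def2-SVP in the gas phase.

Judged by bond order, how far have the forming and breaking bonds come at the transition state? At the transition state the three forming and breaking bonds stand, on average, at 24% of their change in bond order; under 40% counts as early and over 60% as late, so it is early; the per cent of the stretch measures something else, the place on the way.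

H5 is the atom to look at next, on its way from B5 to C4. 50% into the stretch of the path in which the bonds change, the electronic energy at B3LYP-D3(BJ)/def2-SVP in the gas phase stands at 4.5 kcal/mol below the complex of the two partners; C9-B5 is 1.63 Å long (bond order 0.82), C4-H5 is 1.28 Å long (0.52), B5-H5 is 1.39 Å long (0.36).

The point at 50% of that stretch is not the path's end: its energy stands 48.0 kcal/mol above the minimum at the product end of the path. The step as a whole has a reaction energy of -52.5 kcal/mol between the minima at the two ends of the path, in electronic energy at B3LYP-D3(BJ)/def2-SVP in the gas phase.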